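Let us begin with the bonds, and keep your eye on the labels. In `O=[C:7]=[C:6](F)F.CC[C:5]#[C:9]Cl>>CC[C:5]1=[C:9](Cl)[C:7](=O)[C:6]1(F)F` two bonds form, C6-C5 and C7-C9. In `O=[C:7]=[C:6](F)F.CC[C:5]#[C:9]Cl>>CC[C:5]1=[C:9](Cl)[C:6](F)(F)[C:7]1=O` two bonds form as well, C6-C9 and C7-C5. Notice that C7 takes one new bond and C6 takes the other in both drawings. What has to give way? Nothing is cut in two in either drawing. C6-C7 drops to a single bond, and the triple bond between C5 and C9 is drawn as a double bond in the ring. Both pairs of atoms stay bonded to each other in both products.

Who are the partners? `O=[C:7]=[C:6](F)F` holds two fluorine atoms on C6 and its oxygen on C7, and C7 ends up as the carbonyl carbon of the ring. `CC[C:5]#[C:9]Cl` holds an ethyl group on C5 and a chlorine atom on C9. The two ends of that triple bond carry different groups, so the partners can meet in two ways. The names of the paths come from that choice. On the heavier-group carbon to carbonyl carbon path, C9, with its chlorine, goes to C7, and C5 goes to C6. On the lighter-group carbon to carbonyl carbon path, C5, with its ethyl group, goes to C7, and C9 goes to C6.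

Each product is a four-membered ring: `CCC1=C(Cl)C(=O)C1(F)F` on one path and `CCC1=C(Cl)C(F)(F)C1=O` on the other. In the one, the carbonyl carbon is bonded to the carbon bearing chlorine. In the other, it is bonded to the carbon bearing the ethyl group.

So what do we have to ask? How far has each new bond come at the transition state? How high is the barrier on each path, counted from the same separated molecules? And do the two paths differ by enough to name one of them?

Take the path that joins C7 to C9. Its saddle point shows 2.78 Å for C6-C5 and 1.98 Å for C7-C9 at the transition state of the heavier-group carbon to carbonyl carbon path. Those are distances, but how do they translate into bonding? The bond orders are of Wiberg's kind, in the IAO basis, at B3LYP-D3(BJ)/def2-SVP. In these terms, C6-C5 has made 8% of its change in bond order at the transition state of the heavier-group carbon to carbonyl carbon path, and C7-C9 has made 32% of its change in bond order. Keep those figures in your head, as you will want them beside the next pair.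

Now the path that joins C7 to C5. You are watching the same carbonyl carbon, with the other end of the triple bond coming in. Here the optimised structure has 2.84 Å for C6-C9 and 1.95 Å for C7-C5 at the transition state of the lighter-group carbon to carbonyl carbon path. For the bonding, C6-C9 has made 7% of its change in bond order, and C7-C5 has made 35% of its change in bond order.

Both saddle points are in hand, so we can turn to energy. Energies are given in electronic energy at ωB97M-V/def2-TZVP//B3LYP-D3(BJ)/def2-SVP in the gas phase and a barrier is counted from the separated molecules, unless something else is named. How high is each barrier? In the calculation, the barrier in electronic energy above the separated molecules at ωB97M-V/def2-TZVP//B3LYP-D3(BJ)/def2-SVP in the gas phase on the lighter-group carbon to carbonyl carbon path, 7.8 kcal/mol, and that on the heavier-group carbon to carbonyl carbon path, 7.1 kcal/mol, are about the same. What does that come to as a gap? The barrier in electronic energy above the separated molecules at ωB97M-V/def2-TZVP//B3LYP-D3(BJ)/def2-SVP in the gas phase of the heavier-group carbon to carbonyl carbon path and that of the lighter-group carbon to carbonyl carbon path lie 0.7 kcal/mol apart, which counts as about the same. Can you name a path, then? The heavier-group carbon to carbonyl carbon path and the lighter-group carbon to carbonyl carbon path lie too close to name a winner.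

Look next at the two rings, set against the starting molecules. For these, the reaction energy in electronic energy between the separate, relaxed molecules of the two sides at ωB97M-V/def2-TZVP//B3LYP-D3(BJ)/def2-SVP in the gas phase on the lighter-group carbon to carbonyl carbon path, -80.2 kcal/mol, and that on the heavier-group carbon to carbonyl carbon path, -80.7 kcal/mol, are about the same.

Back to the saddle points, one question at a time. Which of the new bonds has come further within each path? C7-C9 is further along than C6-C5 at the transition state of the heavier-group carbon to carbonyl carbon path, and C7-C5 is further along than C6-C9 at the transition state of the lighter-group carbon to carbonyl carbon path. Where on each path does the saddle point stand, nearer the separated molecules or nearer the ring? The transition state is early in both paths. You can set one more pair of numbers beside the barriers you have already seen: the barrier in electronic energy above the separated molecules at B3LYP-D3(BJ)/def2-SVP in the gas phase on the lighter-group carbon to carbonyl carbon path, 2.8 kcal/mol, and that on the heavier-group carbon to carbonyl carbon path, 2.9 kcal/mol, are about the same.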